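What the forecaster could see was the drawing of the reaction, the bonds that change, the level, the medium and the question asked; it could see no number from the calculation. The drawing shows `C=C[C:3](C(=O)OC)=[N+:2]=[N-:6].c1coc([C:4]#[CH:7])c1>>C=C[C@@:3]1(C(=O)OC)[N:2]=[N:6][CH:7]=[C:4]1c1ccco1`. The step drawn here, read from left to right, is a 1,3-dipolar cycloaddition of a diazo compound to an alkyne. Partner A is `C=C[C:3](=[N+:2]=[N-:6])C(=O)OC`, which bears N2, C3 and N6, and partner B is `[CH:7]#[C:4]c1ccco1`, which bears C4 and C7.

Read the drawing as a synthetic chemist would. C3 carries the vinyl group and the ester group, and it is joined to N2, which is joined to the end nitrogen N6. C4 carries the furan ring, and C7 is the end carbon of the triple bond. Two bonds form, C3-C4 and N6-C7, so the drawn product has a five-membered ring of C3, N2, N6, C7 and C4. C3-N2 drops to a single bond, and the triple bond C4-C7 becomes a double bond.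

The forecaster reasoned that the ester group on C3 would pull electron density away from that carbon. That should make C3 a reluctant nucleophile and N6 a good electrophile. The furyl group on C4 was thought to push density through the triple bond toward C7. The forecaster concluded that the best orbital contact would be between C7 and N6. It expected N6-C7 to be the more advanced of the two new bonds at the transition state. It also expected C3-C4 to be held back because C3 and C4 would each bring a substituent that had to twist past the other. The vinyl group on C3 should spread out the dipole and raise the barrier. The forecaster reasoned that the alkyne would react less readily than a comparable alkene because its in-plane pi bond would have to bend toward the dipole. The forecaster judged that the transition state would be central, with the two new bonds unequal in length.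

Now the calculation. The path has a single stage. The new carbon-carbon bond ends up as C3-C4 at 1.51 Å at the product end of the path, and the optimised saddle point has C3-C4 at 2.38 Å at the transition state. The forecast of 2.50 Å for C3-C4 was 0.12 Å too long, which counts as a hit. The new nitrogen-carbon bond ends up as N6-C7 at 1.41 Å at the product end of the path, and the same saddle point has N6-C7 at 2.05 Å at the transition state. The forecast of 2.18 Å for N6-C7 was 0.13 Å too long, which counts as a hit.

Distances are one measure, and electron sharing between the atoms is another. Charges are IAO charges and bond orders are Wiberg bond orders in the IAO basis, at B3LYP-D3(BJ)/def2-SVP. The saddle point has a C3-C4 bond order of 0.24 at the transition state and an N6-C7 bond order of 0.39. The bonds already present in the two partners stand at a C3-N2 bond order of 1.21, a C4-C7 bond order of 2.40 and an N2-N6 bond order of 2.25. Taken as a pair, the two forming bonds show a synchronicity of 0.84 at the transition state. C3-C4 has made 24% of its change in bond order at the transition state, and N6-C7 has made 34% of its change in bond order. The two forming bonds have made 29% of their change in bond order on average. The blind forecast that the transition state would be central does not hold: the transition state is early.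

What about the electrons passing between the two molecules? Partner A has given up 0.04 e of charge at the transition state, and partner B has taken up 0.04 e of charge at the transition state. On the orbitals, the gap from the HOMO of partner A to the LUMO of partner B at B3LYP-D3(BJ)/def2-SVP, 5.3 eV, is larger than the gap from the HOMO of partner B to the LUMO of partner A at B3LYP-D3(BJ)/def2-SVP, 4.1 eV.

The energy of getting there comes next. Here the level is ωB97M-V/def2-TZVP//B3LYP-D3(BJ)/def2-SVP in the gas phase, energies are told in free energy (harmonic, 1 M) and a barrier is measured from the complex of the two partners, save where something else is named. Bending the two molecules into shape has its cost: the electronic distortion energy of partner B at B3LYP-D3(BJ)/def2-SVP in the gas phase, 11.6 kcal/mol, is smaller than that of partner A, 21.0 kcal/mol. Their contact at the saddle point comes to an electronic interaction energy of -18.0 kcal/mol between the two distorted partners at the transition state at B3LYP-D3(BJ)/def2-SVP in the gas phase. At the far end of the path, the ring product stands at a -32.4 kcal/mol reaction energy at ωB97M-V/def2-TZVP//B3LYP-D3(BJ)/def2-SVP in the gas phase, in free energy (harmonic, 1 M), between the minima at the two ends of the path. That leaves the height of the climb. With the saddle point and the minima on both sides kept as optimised at B3LYP-D3(BJ)/def2-SVP, the barrier in free energy (harmonic, 1 M) above the complex of the two partners in the gas phase comes to 25.2 kcal/mol at B3LYP-D3(BJ)/def2-SVP, 26.4 kcal/mol at B3LYP/6-31G(d), 30.3 kcal/mol at M06-2X/def2-TZVP, 30.8 kcal/mol at ωB97X-D/def2-TZVP and 28.6 kcal/mol at ωB97M-V/def2-TZVP. The blind forecast of 27.0 kcal/mol for the barrier in free energy (harmonic, 1 M) above the complex of the two partners at ωB97M-V/def2-TZVP//B3LYP-D3(BJ)/def2-SVP in the gas phase was 1.6 kcal/mol too low, which counts as a hit.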